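`CC(C)C(=O)[N:5]=[S@:4](C)[CH2:8][C:3](Cl)=[CH2:1]`

Start at the sulfur. S4 carries a methyl group, is double-bonded to N5 and holds a three-carbon chain through the methylene C8. N5 carries the isobutyryl group, with its carbonyl carbon bonded directly to the nitrogen. The middle carbon of the chain, C3, bears a chlorine and is double-bonded to the terminal methylene C1. The step as drawn is `CC(C)C(=O)[N:5]=[S@:4](C)[CH2:8][C:3](Cl)=[CH2:1]>>CC(C)C(=O)[N:5]([CH2:1][C:3](Cl)=[CH2:8])[S:4]C`. As drawn, from left to right, this step is a [2,3] rearrangement of an allyl sulfilimine to an N-allyl sulfenamide.

Reading across the arrow, C1-N5 forms and C8-S4 breaks. C3-C8 rises to a double bond and C1-C3 and S4-N5 drop to single bonds, with the chlorine staying on C3. The nitrogen ends up holding three groups: the isobutyryl group, the chlorinated chain and a sulfur that still has its methyl group.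

Before planning around this step, I want two answers. How high is the barrier, and how much does that figure differ from one level of theory to another?

The saddle point and the minima on both sides were optimised at B3LYP-D3(BJ)/def2-SVP, and every other level here is a single point on those geometries. Unless something else is named, an energy here is an electronic energy at B3LYP-D3(BJ)/def2-SVP in the gas phase and a barrier is counted from the reactant at its lowest located minimum. The geometry's own level gives a 12.1 kcal/mol barrier above the reactant at its lowest located minimum, in electronic energy at B3LYP-D3(BJ)/def2-SVP in the gas phase. The first single point gives a 16.9 kcal/mol barrier above the reactant at its lowest located minimum, in electronic energy at B3LYP-D3(BJ)/def2-TZVP//B3LYP-D3(BJ)/def2-SVP in the gas phase. A change of method brings a 15.4 kcal/mol barrier above the reactant at its lowest located minimum, in electronic energy at PBE0-D3(BJ)/def2-SVP//B3LYP-D3(BJ)/def2-SVP in the gas phase. The next single point gives an 18.4 kcal/mol barrier above the reactant at its lowest located minimum, in electronic energy at M06-2X/6-31G(d)//B3LYP-D3(BJ)/def2-SVP in the gas phase. The final one gives an 18.8 kcal/mol barrier above the reactant at its lowest located minimum, in electronic energy at M06-2X/6-311+G(d,p)//B3LYP-D3(BJ)/def2-SVP in the gas phase.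

Where does the product lie relative to the reactant? The geometry's own level gives a reaction energy that comes to -29.7 kcal/mol between the reactant and the product, each at its lowest located minimum, in electronic energy at B3LYP-D3(BJ)/def2-SVP in the gas phase. The first single point gives a reaction energy that comes to -19.9 kcal/mol between the reactant and the product, each at its lowest located minimum, in electronic energy at B3LYP-D3(BJ)/def2-TZVP//B3LYP-D3(BJ)/def2-SVP in the gas phase. The second brings a reaction energy that comes to -29.5 kcal/mol between the reactant and the product, each at its lowest located minimum, in electronic energy at PBE0-D3(BJ)/def2-SVP//B3LYP-D3(BJ)/def2-SVP in the gas phase. The third gives a reaction energy that comes to -29.2 kcal/mol between the reactant and the product, each at its lowest located minimum, in electronic energy at M06-2X/6-31G(d)//B3LYP-D3(BJ)/def2-SVP in the gas phase. The fourth gives a reaction energy that comes to -27.3 kcal/mol between the reactant and the product, each at its lowest located minimum, in electronic energy at M06-2X/6-311+G(d,p)//B3LYP-D3(BJ)/def2-SVP in the gas phase.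

How far does each single-point barrier stand from the figure at the geometry's own level? With B3LYP-D3(BJ)/def2-SVP as the reference, B3LYP-D3(BJ)/def2-TZVP//B3LYP-D3(BJ)/def2-SVP gives a barrier, counted from the reactant at its lowest located minimum, that is 4.8 kcal/mol higher, in electronic energy in the gas phase. Then, with B3LYP-D3(BJ)/def2-SVP as the reference, PBE0-D3(BJ)/def2-SVP//B3LYP-D3(BJ)/def2-SVP gives a barrier, counted from the reactant at its lowest located minimum, that is 3.3 kcal/mol higher, in electronic energy in the gas phase. Moving on to the third single point, with B3LYP-D3(BJ)/def2-SVP as the reference, M06-2X/6-31G(d)//B3LYP-D3(BJ)/def2-SVP gives a barrier, counted from the reactant at its lowest located minimum, that is 6.3 kcal/mol higher, in electronic energy in the gas phase. Finally, with B3LYP-D3(BJ)/def2-SVP as the reference, M06-2X/6-311+G(d,p)//B3LYP-D3(BJ)/def2-SVP gives a barrier, counted from the reactant at its lowest located minimum, that is 6.7 kcal/mol higher, in electronic energy in the gas phase. Outside that comparison, ωB97M-V/def2-TZVP, which benchmarks usually find more accurate, gives this step a barrier of 23.5 kcal/mol and a reaction energy of -21.4 kcal/mol on the same geometries.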